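Which bonds have to be made and broken when these two molecules react: `O=C1CC[N+:3](=[CH2:8])[N-:1]1.C1CC1[C:7]#[CH:6]>>O=C1CC[N:3]2[CH2:8][C:7](C3CC3)=[CH:6][N:1]12`?

The step drawn here, read from left to right, is a 1,3-dipolar cycloaddition of an azomethine imine to an alkyne.

Two bonds have to be made, C8-C7 and N1-C6, and the drawing shows none breaking. C8-N3 drops to a single bond, and C7-C6 drops to a double bond. Now take the molecules one at a time. In `O=C1CC[N+:3](=[CH2:8])[N-:1]1` a five-membered ring holds N1 and N3, bonded to each other, along with two methylene groups and a carbonyl carbon attached to N1. N1 carries the formal negative charge and N3 the formal positive charge, and C8 is a methylene end outside the ring, double-bonded to N3. In `C1CC1[C:7]#[CH:6]` C6 is the terminal alkyne carbon and bears a hydrogen, while C7 bears the cyclopropyl group. In `O=C1CC[N:3]2[CH2:8][C:7](C3CC3)=[CH:6][N:1]12` a new five-membered ring runs through N1, N3, C8, C7 and C6, and it is fused to the old ring through the two nitrogens. N1 and N3 carry no formal charge there.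

No structure was relaxed in a solvent model: each such model acts on the gas-phase geometries as they are; barriers are told in electronic energy, at B3LYP-D3(BJ)/def2-SVP; as its zero a barrier has the separated molecules. For this step a barrier of 7.4 kcal/mol in the gas phase stands beside one of 12.7 kcal/mol in a conductor-like polarizable continuum model of acetonitrile; the shift with the change of medium is +5.3 kcal/mol. Across the 187 steps counted in this class, the same change of medium shifts the barrier by +3.1 kcal/mol in the median, and by +1.7 kcal/mol to +5.7 kcal/mol in eight of ten; this step is one of the counted; it lies within that span. For a further step that belongs to this class, the estimate of the barrier in the conductor-like model of acetonitrile is the value in the gas phase plus 3.1 kcal/mol; the margin on that is 2.6 kcal/mol (so far does the span reach from its median); that margin is on the change of medium alone; the margin of this class is larger than half of its median shift (2.6 kcal/mol against 3.1 kcal/mol): in eight of ten counted steps the barrier shifts the same way, by +1.7 kcal/mol at one end and +5.7 kcal/mol at the other. This step's barrier by the rule is 7.4 kcal/mol plus 3.1 kcal/mol, which is 10.5 kcal/mol, while the conductor-like model of acetonitrile gives 12.7 kcal/mol, a distance of 2.2 kcal/mol, inside the margin; without the 3.1 kcal/mol of the rule the gap is 5.3 kcal/mol.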